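Let me read the structures before anything else. One partner is `[NH:6]=[CH2:2]`, two heavy atoms, C2 doubly bonded to N6. The other is `O=C(O)[C:4]1([CH3:9])C=[CH:3]1`, a ring of three carbons with one double bond in it. C4 is the saturated ring carbon. It carries the carboxylic acid group and the methyl group, whose carbon is C9 and whose migrating hydrogen is H9. C3 is one of the two doubly bonded ring carbons and is joined directly to C4.

Now the product, `O=C(O)[C:4](/C=[CH:3]\[CH2:2][NH2:6])=[CH2:9]`. I go through the bonds one at a time. C2-C3 forms. N6-H9 forms. C4-C3 breaks, so the small ring opens. C9-H9 breaks. C4-C9 rises to a double bond. C2-N6 drops to a single bond. I trace the reacting atoms: C9, C4, C3, C2, N6, H9 and back to C9. That is a ring of six atoms at the transition state.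

What would one expect from the drawings alone? The forecaster reasoned that six atoms passing electrons around a closed loop should need a single transition state. It expected no hidden intermediate and no plateau. The forecaster thought that opening the three-membered ring and gaining a conjugated diene should supply the driving force. It reasoned that this drive and the small size of the imine should keep the barrier below that of an ordinary reaction of this type. It also thought that the unactivated methyl hydrogen and the mildly electrophilic C2 would keep the barrier from vanishing. On timing, the forecaster argued that C2 should engage C3 at the start, and that this would weaken the ring bond. It reasoned that H9 would move to N6 only afterwards. The forecaster judged that the heat released should place the transition state early.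

I commit to that and walk the path. Two conventions come before the numbers: energies are given in electronic energy at B3LYP-D3(BJ)/def2-SVP in the gas phase, unless something else is named, and a barrier is counted from the complex of the two partners. Also, by bond order is meant the Wiberg bond order in the IAO basis.

I stop partway up the climb and look at the ring bond and at the methyl hydrogen. 26% into the stretch of the path in which the bonds change, the electronic energy at B3LYP-D3(BJ)/def2-SVP in the gas phase stands at 35.1 kcal/mol above the complex of the two partners; C2-C3 is 2.40 Å long (bond order 0.10), N6-H9 is 1.73 Å long (0.11), C4-C3 is 1.86 Å long (0.69), C9-H9 is 1.11 Å long (0.82).

Where is the top? I note that the transition state comes at 49% of the stretch of the path in which the bonds change. On its position, the blind forecast that the transition state would be early does not hold: judged by how far the bond changes have come, the transition state is central.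

How high is it? The path's own summit corresponds to a barrier in electronic energy above the complex of the two partners at B3LYP-D3(BJ)/def2-SVP in the gas phase that comes to 45.0 kcal/mol. A second energy on the same geometry yields a barrier in electronic energy above the complex of the two partners at ωB97M-V/def2-TZVP//B3LYP-D3(BJ)/def2-SVP in the gas phase that comes to 54.3 kcal/mol. The blind forecast of 22.0 kcal/mol for the barrier in electronic energy above the complex of the two partners at B3LYP-D3(BJ)/def2-SVP in the gas phase was 23.0 kcal/mol too low.

Now the sequence of the two forming bonds. The blind forecast that C2-C3 would change before N6-H9 along the path stays open: the calculation does not settle it.

Does the path pause anywhere? As for its shape, the forecast that the path would run in one stage holds: along the path the bonds change in one stage.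

Finally I go to the product end and check the four bonds once again, along with the energy there. 98% into the stretch of the path in which the bonds change, the electronic energy at B3LYP-D3(BJ)/def2-SVP in the gas phase stands at 7.0 kcal/mol below the complex of the two partners; C2-C3 is 1.89 Å long (bond order 0.86), N6-H9 is 1.02 Å long (0.91), C4-C3 is 2.25 Å long (0.03), C9-H9 is 2.14 Å long (0.02).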